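Notes for later, going by the drawing: `C[CH-:6]/[NH+:5]=[N:8]/O.[CH4:4]>>C[CH:6]([NH:5][NH:8]O)[CH3:4]`. The bonds that change in this step: a carbon-carbon bond forms, a hydrogen-nitrogen bond forms, a carbon-hydrogen bond breaks and a nitrogen-nitrogen double bond becomes a single bond; the members of its class, steps that start from two molecules, drawn from a public data set and recomputed here, share this pattern. In the steps of one class the same bonds change and the same ones share an atom; the members have at most 9 non-hydrogen atoms. Now what sits on each reacting atom in the charged molecule. C6 carries a methyl group, one hydrogen and the formal negative charge, and it is bonded to N5. N5 carries one hydrogen and the formal positive charge, so the two opposite charges stand on neighbouring atoms. N5 is joined to N8 by the double bond, and N8 carries a hydroxyl group and no hydrogen. The charged molecule has no net charge as drawn. The other molecule is methane: C4 with four hydrogens, one of them named H4, and no other group. Between the two molecules C6-C4 forms, joining the negatively charged carbon to the methane carbon. C4-H4 breaks. N8-H4 forms on the nitrogen that holds the hydroxyl group. H4 is bonded to C4 on the left of the arrow and to N8 on the right. The product carries no formal charge. C6 in it bears two methyl groups, C4 being the new one, and N8 bears the former H4 along with its hydroxyl group, with a single bond to N5. B3LYP-D3(BJ)/def2-SVP for energies, geometries and harmonic frequencies alike, ideal gases at 298.15 K and 1 atm each; in this class two molecules meet at the saddle point, and barriers count from the separated molecules. To the electronic barrier are added the changes in zero-point energy and thermal enthalpy and the entropy term, which is minus the temperature times the change in entropy. This step's barrier is 41.5 kcal/mol in electronic energy and 50.7 kcal/mol in free energy: a correction of +9.2 kcal/mol. The entropy term alone comes to +10.5 kcal/mol: at the saddle point two molecules move as one unit, and free motion has turned into vibration. Four in five of 36 counted steps of the class show a correction from +8.4 kcal/mol to +10.7 kcal/mol, median +9.2 kcal/mol; this step's correction lies inside that range. The rule to carry over: electronic barrier plus 9.2 kcal/mol gives the barrier in free energy, within 1.5 kcal/mol for at least four in five counted steps. Here: 41.5 kcal/mol plus 9.2 kcal/mol makes 50.7 kcal/mol, against 50.7 kcal/mol computed: 0.0 kcal/mol apart, inside the margin.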